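`C/[N+:5]([CH2-:1])=[CH:8]\[C:4](C)=O.Cl[C:2]#[CH:6]`

As drawn, C8 carries an acetyl group and one hydrogen, C1 is a bare methylene end, and N5 between them carries a methyl group: `C/[N+:5]([CH2-:1])=[CH:8]\[C:4](C)=O`. The partner `Cl[C:2]#[CH:6]` has chlorine on C2 and a hydrogen on C6. The whole step is `C/[N+:5]([CH2-:1])=[CH:8]\[C:4](C)=O.Cl[C:2]#[CH:6]>>C[N:5]1[CH2:1][CH:6]=[C:2](Cl)[C@@H:8]1[C:4](C)=O`. Two bonds form, C8-C2 and C1-C6, and the product holds a ring of five atoms: N5, C1, C6, C2 and C8.

The phenyl member differs in one group: `C/[N+:5]([CH2-:1])=[CH:8]\c1ccccc1` has a phenyl group on C8. The exchanged group sits on an atom that gains a bond.

What should that exchange do to the barrier? The forecaster reasoned that the acetyl group would draw negative charge out onto its oxygen. That should stabilise the free reactant and leave it less nucleophilic toward the alkyne. The forecaster expected C8 to pyramidalize on the way to the transition state and to give up part of that conjugation at a cost in energy. The phenyl group would conjugate too but would accept charge much more weakly. The forecaster concluded that the phenyl member should have the lower barrier, and it guessed the size of the gap.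

Here the level is ωB97M-V/def2-TZVP//B3LYP-D3(BJ)/def2-SVP in the gas phase, energies are told in electronic energy and a barrier is measured from the separated molecules, save where something else is named. The blind forecast that the phenyl member would have the lower barrier holds: the barrier in electronic energy above the separated molecules at ωB97M-V/def2-TZVP//B3LYP-D3(BJ)/def2-SVP in the gas phase for the phenyl member, -1.4 kcal/mol, is lower than that for the acetyl member, 4.5 kcal/mol. On the size of the gap, the blind forecast of 2.0 kcal/mol for the gap by which the phenyl member would lie below the other, both barriers taken in electronic energy above the separated molecules at ωB97M-V/def2-TZVP//B3LYP-D3(BJ)/def2-SVP in the gas phase, came out 3.9 kcal/mol too small. Set side by side, the barrier in electronic energy above the separated molecules at ωB97M-V/def2-TZVP//B3LYP-D3(BJ)/def2-SVP in the gas phase of the phenyl member lies 5.9 kcal/mol below that of the acetyl member.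

What do the two transition states look like at the new bonds? The exchanged group stands on C8. The bond to look at next is C8-C2. The bond orders are of Wiberg's kind, in the IAO basis, at B3LYP-D3(BJ)/def2-SVP. Seen from C8, the two members are about the same in the C8-C2 distance and the mean share of their change in bond order that the two forming bonds have made, all at the transition state. At the bare methylene end, C1-C6 at the transition state of the acetyl member, 2.40 Å, is shorter than that bond at the transition state of the phenyl member, 2.56 Å.

How do the two new bonds stand to each other inside one transition state? By length, C8-C2 at the transition state of the acetyl member, 2.55 Å, is longer than C1-C6, 2.40 Å. In the other member, C8-C2 at the transition state of the phenyl member, 2.58 Å, and C1-C6, 2.56 Å, are about the same. By change in bond order, C1-C6 and C8-C2 are about equally far along at the transition state of the acetyl member, and C1-C6 and C8-C2 are about equally far along at the transition state of the phenyl member. The calculation shows a synchronicity of 0.90 at the transition state of the acetyl member, beside a synchronicity of 0.95 at the transition state of the phenyl member.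

Where on the path does the saddle point sit? Here the transition state is early in both members.

Where does the step end? For the whole passage from the two molecules to the ring, the reaction energy in electronic energy between the separate, relaxed molecules of the two sides at ωB97M-V/def2-TZVP//B3LYP-D3(BJ)/def2-SVP in the gas phase for the acetyl member, -80.2 kcal/mol, is higher than that for the phenyl member, -96.9 kcal/mol.

A second pair of barriers comes with the geometries themselves: the barrier in electronic energy above the separated molecules at B3LYP-D3(BJ)/def2-SVP in the gas phase for the acetyl member, 1.1 kcal/mol, is higher than that for the phenyl member, -3.2 kcal/mol.

Does the C1-C6 distance at the transition state go along with the barrier in this pair?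

In this pair the lower barrier in electronic energy above the separated molecules at ωB97M-V/def2-TZVP//B3LYP-D3(BJ)/def2-SVP in the gas phase goes with the longer C1-C6 distance at the transition state.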